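The structures of `Fc1c(F)c(F)c(C[C:4]#[CH:7])c(F)c1F.C[S:9][OH:6]>>C[S@:9](/[CH:7]=[CH:4]/Cc1c(F)c(F)c(F)c(F)c1F)=[O:6]` place a methylene group bearing a pentafluorophenyl ring on C4, while C7, the other alkyne carbon, carries one hydrogen; S9 bears a methyl group and O6, and O6 bears H6. The step drawn here, read from left to right, is a syn addition of a sulfenic acid to an alkyne over five centres, giving the vinyl sulfoxide. Here partner A is `[CH:7]#[C:4]Cc1c(F)c(F)c(F)c(F)c1F`, which bears C4 and C7, and partner B is `C[S:9][OH:6]`, which bears H6, O6 and S9. As drawn, C4-H6 and C7-S9 form and O6-H6 breaks, all in the same step, while C4-C7 is drawn triple on the left and double on the right, and O6-S9 single on the left and double on the right. H6 has to pass from O6 to C4, and S9 has to attach to C7, the carbon that carries no methylene group. What do these three bonds look like at the transition state? Do the two bonds to H6 change in concert, or does one run ahead of the other?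

The saddle point, which has a single imaginary frequency of 760i cm-1, shows lengths of 1.47 Å for C4-H6 and 2.33 Å for C7-S9 and 1.14 Å for O6-H6 at the transition state. For reference, the path starts with O6-H6 measuring 0.97 Å at the reactant end of the path and ends with C4-H6 measuring 1.10 Å at the product end of the path and C7-S9 measuring 1.81 Å. For the progress of each bond, by bond order is meant the Wiberg bond order in the IAO basis, by charge the IAO charge, at B3LYP-D3(BJ)/def2-SVP. The three bonds carry a bond order of 0.42 for C7-S9 at the transition state, a bond order of 0.34 for C4-H6 and a bond order of 0.54 for O6-H6. For the two bonds to H6, O6-H6 and C4-H6 are about equally far along at the transition state, and along the path O6-H6 and C4-H6 change together. Across all three, on average the three forming and breaking bonds stand at 40% of their change in bond order at the transition state, and the transition state is central. Is there an intermediate on the way from the separated molecules to the product? The path runs in one stage.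

Which partner gives electrons? Partner B has given up 0.20 e of charge at the transition state, and partner A has taken up 0.20 e of charge at the transition state. Where on partner B does this appear? The calculation has S9 with a charge of 0.32 e at the reactant end of the path and S9 with a charge of 0.65 e at the transition state.

What does it cost, in electronic energy, to bend each partner into shape, and what does their interaction return? The setting, unless another is named: electronic energy, ωB97M-V/def2-TZVP//B3LYP-D3(BJ)/def2-SVP, the gas phase; a barrier is measured from the separated molecules. The 19.6 kcal/mol of electronic energy to distort partner A, the 17.3 kcal/mol of electronic energy to distort partner B and the electronic interaction energy of -28.7 kcal/mol between them add up to the barrier of 8.2 kcal/mol in electronic energy above the separated molecules at B3LYP-D3(BJ)/def2-SVP in the gas phase. The electronic distortion energy of partner A at B3LYP-D3(BJ)/def2-SVP in the gas phase, 19.6 kcal/mol, is larger than that of partner B, 17.3 kcal/mol. How high is the barrier in the setting of this text? The step has a 14.6 kcal/mol barrier above the separated molecules, in electronic energy at ωB97M-V/def2-TZVP//B3LYP-D3(BJ)/def2-SVP in the gas phase. Where does the step end? It closes with a reaction energy of -32.1 kcal/mol between the separate, relaxed molecules of the two sides, in electronic energy at ωB97M-V/def2-TZVP//B3LYP-D3(BJ)/def2-SVP in the gas phase.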